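What does the drawing settle before any energy is asked for? `C[C:5](C)(/[CH:8]=[CH:3]/c1cccc(F)c1)[O:9][C:2]#[N:4]>>C[C:5](C)=[CH:8][C@H:3](c1cccc(F)c1)[N:4]=[C:2]=[O:9]`. In the reactant C5 carries two methyl groups and O9, and the cyano group sits on O9 through C2. C8 stands between C5 and C3 with its double bond to C3, and C3 carries a fluorine-bearing aryl ring. N4-C3 forms and O9-C5 breaks, and at the transition state the reacting atoms form a ring of six atoms. C5-C8 rises to a double bond, C8-C3 drops to a single bond, C2-N4 drops from a triple to a double bond, and C2-O9 rises to a double bond. As drawn, from left to right, this step is a [3,3]-sigmatropic rearrangement of an allylic cyanate or thiocyanate to an isocyanate or isothiocyanate.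

What should these groups do to the climb? The forecaster reasoned that the two methyl groups on C5 would loosen the breaking bond O9-C5. It argued that the aryl group on C3 would stabilize the positive character developing there. These effects should ease the climb. And what of the end of the path? The forecaster judged that the isocyanate linkage would be far more stable than the cyanate linkage. It reasoned that the lost conjugation of alkene and ring would be roughly offset by the gain of a trisubstituted alkene. The step should therefore run downhill.

How high is the climb, then, and measured how? The level is ωB97M-V/def2-TZVP//B3LYP-D3(BJ)/def2-SVP in the gas phase, the energies are given in electronic energy and a barrier is counted from the reactant at its lowest located minimum, unless something else is named. The saddle point stands at a barrier of 15.4 kcal/mol above the reactant at its lowest located minimum, in electronic energy at ωB97M-V/def2-TZVP//B3LYP-D3(BJ)/def2-SVP in the gas phase. For the climb, the blind forecast of 23.0 kcal/mol for the barrier in electronic energy above the reactant at its lowest located minimum at ωB97M-V/def2-TZVP//B3LYP-D3(BJ)/def2-SVP in the gas phase came out 7.6 kcal/mol too high.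

What do the nuclear motions contribute? First comes a barrier of 14.2 kcal/mol above the reactant at its lowest located minimum, in electronic energy with zero-point energy at ωB97M-V/def2-TZVP//B3LYP-D3(BJ)/def2-SVP in the gas phase. Next in line stands a barrier of 14.1 kcal/mol above the reactant at its lowest located minimum, in enthalpy at ωB97M-V/def2-TZVP//B3LYP-D3(BJ)/def2-SVP in the gas phase. The harmonic treatment yields a barrier of 14.8 kcal/mol above the reactant at its lowest located minimum, in free energy (harmonic, 1 atm) at ωB97M-V/def2-TZVP//B3LYP-D3(BJ)/def2-SVP in the gas phase. Handling the low modes apart yields a barrier of 14.4 kcal/mol above the reactant at its lowest located minimum, in free energy (low modes after Grimme, 1 atm) at ωB97M-V/def2-TZVP//B3LYP-D3(BJ)/def2-SVP in the gas phase.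

Which reference do these figures use? A standard state fixes the concentration or pressure of each dissolved species to which a free energy refers. On the molar reference the calculation has a barrier of 14.8 kcal/mol above the reactant at its lowest located minimum, in free energy (harmonic, 1 M) at ωB97M-V/def2-TZVP//B3LYP-D3(BJ)/def2-SVP in the gas phase. The low-mode version on that reference is a barrier of 14.4 kcal/mol above the reactant at its lowest located minimum, in free energy (low modes after Grimme, 1 M) at ωB97M-V/def2-TZVP//B3LYP-D3(BJ)/def2-SVP in the gas phase.

Does the count depend on where it begins? A second starting point gives a barrier of 15.4 kcal/mol above the minimum at the reactant end of the path, in electronic energy at ωB97M-V/def2-TZVP//B3LYP-D3(BJ)/def2-SVP in the gas phase.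

Where does the step lead? The path closes with a -20.8 kcal/mol reaction energy between the minima at the two ends of the path, in electronic energy at ωB97M-V/def2-TZVP//B3LYP-D3(BJ)/def2-SVP in the gas phase. The two species show a -20.8 kcal/mol reaction energy between the reactant and the product, each at its lowest located minimum, in electronic energy at ωB97M-V/def2-TZVP//B3LYP-D3(BJ)/def2-SVP in the gas phase. Another reading is a -24.4 kcal/mol reaction energy between the minima at the two ends of the path, in electronic energy at B3LYP-D3(BJ)/def2-SVP in the gas phase. The blind forecast of -22.0 kcal/mol for the reaction energy in electronic energy between the reactant and the product, each at its lowest located minimum at ωB97M-V/def2-TZVP//B3LYP-D3(BJ)/def2-SVP in the gas phase came out 1.2 kcal/mol too low, which counts as a hit.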